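The bonds to make and rework, read from `C1COC([C:5]#[N+:8][N-:1][CH:3]=[CH2:7])O1>>C1COC([C:5]2=[N:8][N:1]=[CH:3][CH2:7]2)O1`, are C5-C7, which is new, and C5-N8, C3-C7 and N1-C3, which change order. The step drawn here, read from left to right, is a 1,5-electrocyclisation of an N-vinyl nitrile imine.

On the left, C5 is the carbon at one end of an open chain. It carries the dioxolane ring through that ring's acetal carbon and is triple-bonded to N8, which bears the formal positive charge. N8 is joined by a single bond to N1, which bears the formal negative charge. N1 holds the vinyl group: C3 is the inner carbon, with one hydrogen, and C7 is the terminal methylene end, double-bonded to C3. Read along the chain, the reacting atoms run C5, N8, N1, C3, C7, with C5 and C7 as the two ends. The dioxolane ring stays on C5, and none of its bonds stands among those that change.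

No bond in this step breaks outright. C5-C7 forms between the two chain ends. C3-C7 drops to a single bond and N1-C3 rises to a double bond. C5-N8 goes from the triple bond drawn on the left to the double bond drawn on the right. N1-N8 is drawn as a single bond on both sides. The product is a five-membered ring of three carbons and two nitrogens, with the dioxolane ring on C5 and a ring methylene at C7, and it carries no formal charges.

Geometries from B3LYP-D3(BJ)/def2-SVP; on them electronic energies in the gas phase, barriers from the reactant at its lowest located minimum. At B3LYP/def2-SVP this step's barrier is 18.0 kcal/mol, at B3LYP-D3(BJ)/def2-SVP 17.0 kcal/mol: a move by -1.0 kcal/mol. Among the 100 steps of its class computed alike the median move is -1.5 kcal/mol; between -2.0 kcal/mol and -0.7 kcal/mol lie eight of ten: this step lies inside that span. What to allow for on a next step of this class computed alike: 0.8 kcal/mol around the barrier at B3LYP/def2-SVP with the class's median added, as in eight of ten or more of these steps. This step's own sum, 16.5 kcal/mol, misses its barrier at B3LYP-D3(BJ)/def2-SVP by 0.5 kcal/mol: within the allowance; with nothing added the two barriers lie 1.0 kcal/mol apart; this step is one of the 100 steps counted.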